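`CC[c:9]1o[cH:1][cH:5][cH:3]1.N#C/[CH:4]=[CH:2]\C#N>>CC[C@:9]12O[C@H:1]([CH:5]=[CH:3]1)[C@@H:2](C#N)[C@H:4]2C#N`

`Cl[c:9]1o[cH:1][cH:5][cH:3]1.N#C/[CH:4]=[CH:2]\C#N>>N#C[C@H:4]1[C@@:9]2(Cl)O[C@H:1]([CH:5]=[CH:3]2)[C@H:2]1C#N`

The two reactions shown share their class: either one, taken from left to right as drawn, is a Diels-Alder reaction.

In both the ethyl member and the chloro member, the left-hand side holds two separate molecules, and one of them is common to the two reactions: an open-chain alkene whose doubly bonded carbons C4 and C2 each carry one cyano group. The other molecule is a five-membered ring made of C9, C3, C5, C1 and one oxygen atom, with the oxygen between C9 and C1. The right-hand side of each reaction is one molecule, with a six-membered carbon ring running through C9, C3, C5, C1, C2 and C4, and the oxygen atom bridging C9 and C1. C9-C4 and C1-C2 are new bonds. C4-C2 drops to a single bond, as do C9-C3 and C5-C1, and C3-C5 rises to a double bond. No connection between two atoms is gone. The one group changed from one member to the other is the substituent on C9: an ethyl group in the ethyl member, a chlorine atom in the chloro member. On each side it sits directly on an atom whose bonds change: C9, which on the right-hand side carries the new bond to C4.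

Lower means more negative or less positive, and a lower member is named only where the two differ by more than 1.0 kcal/mol; reactants and products keep the structures optimised at B3LYP-D3(BJ)/def2-SVP, at whichever level their energy is computed; neither the kind of energy nor the medium changes: each number is an electronic reaction energy in the gas phase; both reaction energies are defined alike: the difference between the separate, relaxed molecules of the two sides, with the left-hand side subtracted.

At M06-2X/def2-TZVP the reaction energy of the ethyl member is -10.7 kcal/mol and that of the chloro member -8.9 kcal/mol; the difference comes to 1.8 kcal/mol, and the lower value belongs to the ethyl member.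

The reaction energies at ωB97M-V/def2-TZVP are -14.7 kcal/mol (the ethyl member) and -13.3 kcal/mol (the chloro member); the ethyl member's reaction energy is the lower of the two, by 1.4 kcal/mol.

Run the chloro member's reaction forwards and the ethyl member's backwards, on paper: the energy of that exchange is the chloro member's reaction energy less the ethyl member's.

The step from M06-2X/def2-TZVP to ωB97M-V/def2-TZVP changes the reaction energy of the ethyl member by -4.0 kcal/mol and that of the chloro member by -4.4 kcal/mol; that takes the difference from +1.8 kcal/mol to +1.4 kcal/mol: a change of 0.4 kcal/mol.

For 3,579 pairs from 3,823 reactions of the class, the median shift of a reaction energy is 2.6 kcal/mol in size, the median change of a difference 0.2 kcal/mol; eight in ten differences change by 0.4 kcal/mol or less; of 2,149 pairs with a lower member at M06-2X/def2-TZVP, that member is still the lower at ωB97M-V/def2-TZVP in 2,058, the other one in none, and the call is too close in 91; that count includes this pair.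

Looking ahead to the next pair of this class, take the difference at ωB97M-V/def2-TZVP to be its value at M06-2X/def2-TZVP: within 0.4 kcal/mol of that value eight times out of ten; in 2,058 of the 2,149 ranked pairs the lower member stays the same; single reaction energies are shifted at least twice as much, 2.6 kcal/mol against 0.2 kcal/mol in the median; what is measured is the change of level, not the error of either level.

In this pair the difference changes by 0.4 kcal/mol, within the rule's 0.4 kcal/mol; at M06-2X/def2-TZVP as at ωB97M-V/def2-TZVP, the lower reaction energy belongs to the ethyl member.

How often such an estimate holds was counted on some computed cases of the class; for further cases it may hold less often.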